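`[CH2:3]=[S+:1][O-:2].N#Cc1cccc([C:7]#[CH:6])c1`

C3-C6 and O2-C7 are the two bonds to be made in `[CH2:3]=[S+:1][O-:2].N#Cc1cccc([C:7]#[CH:6])c1>>N#Cc1cccc([C:7]2=[CH:6][CH2:3][S:1][O:2]2)c1`.

As drawn, from left to right, this step is a 1,3-dipolar cycloaddition of a sulfine (a thiocarbonyl oxide) to an alkyne.

What has to give way for these two bonds? As drawn, no atom leaves and no bond is cut outright. C3-S1 drops to a single bond. C6-C7, a triple bond in the alkyne, stands as a double bond in the product.

What does the sulfine bring? In `[CH2:3]=[S+:1][O-:2]` three heavy atoms form a chain. C3 is a methylene carbon with two hydrogens, double-bonded to S1. S1 carries the formal positive charge and is singly bonded to O2, which carries the formal negative charge. The two ends of this chain, C3 and O2, are the atoms that take up the new bonds, and S1 stands between them.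

What does the alkyne bring? In `N#Cc1cccc([C:7]#[CH:6])c1` a benzene ring carries an ethynyl group and a cyano group in meta positions. C6 is the terminal alkyne carbon and bears one hydrogen. C7 is the internal alkyne carbon and is bonded to the benzene ring.

Which end meets which? C3 bonds to the terminal carbon C6, and O2 bonds to C7, the carbon with the aryl group. The cyano group stands on the benzene ring and on none of the reacting atoms.

What is new in the product `N#Cc1cccc([C:7]2=[CH:6][CH2:3][S:1][O:2]2)c1`? A ring of five atoms, with C7 now bearing both the aryl group and O2, and with the formal charges gone.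

Counted from the separated molecules: electronic energies, gas phase, geometries from B3LYP-D3(BJ)/def2-SVP throughout. +5.4 kcal/mol: by so much this step's barrier moves from B3LYP-D3(BJ)/def2-SVP, 9.7 kcal/mol, to B3LYP-D3(BJ)/def2-TZVP, 15.1 kcal/mol. Its class, 511 steps computed alike, has a median of +8.2 kcal/mol for that change, with eight of ten from +6.9 kcal/mol to +9.8 kcal/mol: this step lies under the lower end of that span. Add the class's median to a barrier at B3LYP-D3(BJ)/def2-SVP: in eight of ten or more of these steps the sum lay within 1.6 kcal/mol of the barrier at B3LYP-D3(BJ)/def2-TZVP; on a next step of the class allow for as much. Tried on this step: 17.9 kcal/mol expected, 15.1 kcal/mol found at B3LYP-D3(BJ)/def2-TZVP: off by 2.8 kcal/mol, outside the allowance.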